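`C=[C:1]([C:7](C)=[O:6])[CH2:4]N.[OH2:2]`

Which of the bonds around C1, C4, C7, O2, O6 and H2 have to be made and broken in `C=[C:1]([C:7](C)=[O:6])[CH2:4]N.[OH2:2]>>C=[C:1]([OH:2])[C:7](C)([OH:6])[CH2:4]N`? The class of this step gathers steps that start from two molecules, drawn from a public data set and recomputed alike, in each of which, as here, a carbon-carbon bond forms, a carbon-oxygen bond forms, a hydrogen-oxygen bond forms, a carbon-carbon bond breaks, a hydrogen-oxygen bond breaks and a carbon-oxygen double bond becomes a single bond. Of a structure only the changing bonds, and which of them have an atom in common, decide on membership; 10 non-hydrogen atoms is the largest member's size. The ketone `C=[C:1]([CH2:4]N)[C:7](C)=[O:6]` has its carbonyl carbon C7 double-bonded to O6 and carrying a methyl group. C7 is joined to C1, a vinylic carbon that ends in a terminal methylene and also carries C4, a methylene carbon bearing an amino group. The other reactant is water, `[OH2:2]`, whose oxygen O2 holds H2 and one further hydrogen. The methyl group on C7 and the terminal methylene on C1 are the only carbon substituents beyond the reacting atoms, and the nitrogen on C4 is the only heteroatom among those substituents. Three bonds form: C7-C4, C1-O2 and O6-H2. Two bonds break: C4-C1 and O2-H2. C7-O6 drops to a single bond. The product `C=[C:1]([OH:2])[C:7](C)([OH:6])[CH2:4]N` has two new hydroxyl groups, O2 on C1 and O6 on C7, and C7 now carries the aminomethyl group through C4. At the saddle point the reacting atoms form a ring of six atoms. Gas phase, electronic energies, barriers from the separated molecules; the geometries come from B3LYP-D3(BJ)/def2-SVP. From M06-2X/def2-TZVP to ωB97M-V/def2-TZVP this step's barrier goes from 75.2 kcal/mol to 74.9 kcal/mol: by -0.3 kcal/mol. That move has a median of -0.2 kcal/mol in its class (33 steps computed alike) and runs from -0.8 kcal/mol to +0.6 kcal/mol in eight of ten: this step lies inside that span. The class's median move is small, -0.2 kcal/mol, so it is the allowance that counts; the barrier at ωB97M-V/def2-TZVP of a next step computed alike is estimated by its barrier at M06-2X/def2-TZVP with the class's median added, give or take 0.8 kcal/mol: eight of ten or more of the counted steps lay inside. Left as it stands, this step's 75.2 kcal/mol at M06-2X/def2-TZVP lies 0.3 kcal/mol from its barrier at ωB97M-V/def2-TZVP; adding the median gives 75.0 kcal/mol and leaves 0.1 kcal/mol: within the allowance. This step is one of the 33 steps counted.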